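Two bonds have to be made in `F[C:2][F:9].CCC(=O)[C:7]#[C:3]c1ccccc1>>CCC(=O)[C:7]1=[C:3](c2ccccc2)[C@@:2]1(F)[F:9]`: C2-C7 and C2-C3. The two partners are the carbene `F[C:2][F:9]` and the alkyne `CCC(=O)[C:7]#[C:3]c1ccccc1`. Both new bonds start from C2, the carbon that carries the two fluorines, one of them F9, and that has no other neighbour on the left of the arrow. Both reach the alkyne: C7 is the carbon joined to the ketone carbonyl, and C3 is the carbon joined to the phenyl ring. On the left, C7 and C3 each have one neighbour apart from each other. Nothing has to be broken as drawn, and the two fluorines stay on C2 in the drawing. C7-C3 is drawn triple on the left and double on the right. The product holds a three-membered ring, with the ketone carbonyl on one of its double-bonded carbons and the phenyl ring on the other.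

The step drawn here, read from left to right, is an addition of a singlet carbene to an alkyne (a cyclopropene forms).

Three things stay open about this step, and they are taken in turn: where the transition state lies, how high it stands, and how far the forming bonds have come there. Two conventions come in at this point. Energies are given in electronic energy at B3LYP-D3(BJ)/def2-SVP in the gas phase, unless something else is named, and a barrier is counted from the complex of the two partners. The bond orders are of Wiberg's kind, in the IAO basis and the charges are IAO charges.

Start with C2 and the two alkyne carbons C7 and C3, and read the distances from C2 to each.

At 25% of the stretch of the path in which the bonds change the electronic energy at B3LYP-D3(BJ)/def2-SVP in the gas phase is 5.5 kcal/mol above the complex of the two partners, with C2-C7 at 2.18 Å (bond order 0.25), C2-C3 at 2.63 Å (0.16).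

Where does the transition state lie? The transition state comes at 32% of the stretch of the path in which the bonds change.

How high does the energy stand at that point? The calculation finds a barrier in electronic energy above the complex of the two partners at B3LYP-D3(BJ)/def2-SVP in the gas phase that comes to 5.9 kcal/mol. Right beside it stands a barrier in electronic energy above the complex of the two partners at ωB97M-V/def2-TZVP//B3LYP-D3(BJ)/def2-SVP in the gas phase that comes to 10.1 kcal/mol.

How far have the two forming bonds come there, counted in bond order? The two forming bonds have made 28% of their change in bond order at the transition state, on average: by that measure (under 40% early, over 60% late) it is early; where it lies on the way, in per cent of the stretch, is another measure.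

The path runs in one stage. The atoms to look at next are again C2, C7 and C3, with the bonds C2-C7 and C2-C3 in view.

At 75% of the stretch of the path in which the bonds change the electronic energy at B3LYP-D3(BJ)/def2-SVP in the gas phase is 7.6 kcal/mol below the complex of the two partners, with C2-C7 at 1.45 Å (bond order 1.01), C2-C3 at 2.02 Å (0.59). The point at 75% of that stretch is not the path's end: its energy stands 46.5 kcal/mol above the minimum at the product end of the path. The step comes with a reaction energy in electronic energy between the minima at the two ends of the path at B3LYP-D3(BJ)/def2-SVP in the gas phase that comes to -54.1 kcal/mol.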